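The first structure is `CCC(C)(C)C=O`, an open-chain aldehyde; with labels on the atoms that matter it reads `C[C:1](C)([CH:5]=[O:3])[CH2:9][CH3:4]`. At its centre is C1, a carbon with four carbon neighbours. Two of them are methyl groups that carry no label. The third is the aldehyde carbon C5, which has one hydrogen and a double bond to O3. The fourth is the methylene carbon C9 of an ethyl group, whose methyl end is C4. Every atom is neutral as drawn, and the carbonyl group is the one double bond in the drawing.

One atom, one label, from the first structure to the last: that is our bookkeeping. Among like atoms of a molecule the calculations do not say which one carries a label on. From the first structure to the last, by the labels: C4-C5 and C9-O3 are there at the end and were not at the start; C9-C4 was there at the start and is not at the end; C1-C5 breaks and forms again on the way.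

What does each of the two steps do to this skeleton, which molecules does each give, and how high is each barrier?

Take the opening step by itself. In step 1 C4-C5 forms and C1-C5 and C9-C4 break. Read off the drawings, the methyl group C4 sits on C9 in the reactant and on C5 in the products, and the aldehyde carbon is detached from the quaternary centre. C1 and C9 have each given up one neighbour, and C1-C9 rises to a double bond. The product side is two molecules. One is `C=C(C)C`, labelled `C[C:1](C)=[CH2:9]`: isobutene, an alkene in which C1 carries two methyl groups and C9 is a methylene carbon. The other is `CC=O`, labelled `[O:3]=[CH:5][CH3:4]`: acetaldehyde, in which C5 keeps its double bond to O3 and now carries the methyl group C4. Between them the two molecules hold every atom of the aldehyde we began with. At the saddle point the reacting atoms form a ring of four atoms. How high does that saddle point lie?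

All energies here are electronic energies, without zero-point or thermal corrections, at B3LYP-D3/TZVP in the gas phase; a barrier counts from the side before its step, each molecule optimised on its own. Energies: the RGD1 data set's own, at B3LYP-D3/TZVP; bond orders and charges: ours, at B3LYP-D3(BJ)/def2-SVP on its geometries; the set tied each saddle point to its reaction by a trained classifier and reports no path followed from any of them at a DFT level.

For this carbon-carbon swap the calculation finds a barrier of 88.1 kcal/mol for step 1. The way back, from the two molecules to the branched aldehyde, has a reverse barrier of 69.6 kcal/mol for step 1. Between the two sides stands a reaction energy of 18.5 kcal/mol for step 1.

What does the ring of reacting atoms look like at the saddle point? For what comes next, the bond orders are of Wiberg's kind, in the IAO basis and the charges are IAO charges, at B3LYP-D3(BJ)/def2-SVP on the data set's geometries. The distances in the optimised structure are C4-C5 at 1.95 Å and C1-C5 at 1.73 Å and C9-C4 at 2.28 Å at the saddle point of step 1. The bond orders give a second reading of this one picture: a bond order of 0.52 for C4-C5, a bond order of 0.61 for C1-C5 and a bond order of 0.29 for C9-C4. For the bond between the quaternary carbon and the methylene carbon the computed structure has a bond order of 1.20 for C1-C9.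

Now the second step, which takes the two molecules `[CH2:9]=[C:1](C)C` and `[CH3:4][CH:5]=[O:3]` as its reactants. In step 2 C1-C5 and C9-O3 form. The labels say which end meets which: the carbonyl carbon C5 is joined to C1, the alkene carbon with the two methyl groups, and the carbonyl oxygen O3 is joined to the methylene carbon C9. Both double bonds of the reactant side are used up in the drawing: C1-C9 drops to a single bond, and C5-O3 drops to a single bond. The product is one molecule, `CC1OCC1(C)C`, labelled `C[C:1]1(C)[CH:5]([CH3:4])[O:3][CH2:9]1`. It holds a four-membered ring with one oxygen in it, an oxetane. Around that ring stand O3, C5, C1 and C9; C5 carries the methyl group C4 and one hydrogen, C1 carries two methyl groups, and C9 carries two hydrogens. At the saddle point the reacting atoms form a ring of four atoms here too.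

The computed result for this ring closure is a barrier of 61.0 kcal/mol for step 2. Opening the oxetane back to alkene and aldehyde has a reverse barrier of 59.9 kcal/mol for step 2. The two sides are separated by a reaction energy of 1.0 kcal/mol for step 2.

How far have the two new bonds come in the picture at the saddle point? The distances are C1-C5 at 1.96 Å and C9-O3 at 2.05 Å at the saddle point of step 2. The new bonds show a bond order of 0.45 for C1-C5 and a bond order of 0.36 for C9-O3. The other two bonds of the ring have a bond order of 1.25 for C1-C9 and a bond order of 1.26 for C5-O3.

That is the last side: a cyclic ether, an isomer of the open-chain aldehyde in the opening drawing.

Each step is an entry of its own in the data set; we have joined them: one entry's product side is the next entry's reactant side, and its energies in the two entries agree within 0.05 kcal/mol. Whether a molecule would take this road, the numbers do not say.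

On the last structure: the end of this chain lies 19.5 kcal/mol above the starting molecule. For the second saddle point: the products of step 1 lie 18.5 kcal/mol above the starting molecule; step 2's barrier is 61.0 kcal/mol; so its saddle point lies 79.5 kcal/mol above the starting molecule. With the two barriers side by side: step 1 has the largest barrier, 88.1 kcal/mol, which is also the largest rise to any later saddle point: judged by electronic energy, it is the slowest step of this chain. And for the profile as a whole: the saddle point of step 1, 88.1 kcal/mol above the starting molecule, is the highest point of this chain.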